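Take the bonds that have to be made and broken, and read them from the labels of this step: `Br[C:1](=[CH2:2])[CH:7]=[O:5].C1C[CH:9]=[CH:4]O1>>Br[C:1]1=[CH:7][O:5][C@H:9]2CCO[C@H:4]2[CH2:2]1`. The step drawn here, read from left to right, is a hetero-Diels-Alder reaction of a heterodiene with an alkene.

What are the two molecules? The first, `[CH2:2]=[C:1](Br)[CH:7]=[O:5]`, is an aldehyde with a bromine atom on the carbon next to the carbonyl group. C1 bears the bromine, holds the methylene end C2 by a double bond, and is joined by a single bond to the formyl carbon C7, whose double bond goes to O5. Read along that chain and you have the four atoms of the heterodiene: C2, C1, C7, O5. The second, `[CH:9]1=[CH:4]OCC1`, is a five-membered ring with one oxygen atom and one double bond, C4-C9. What sits on those two carbons? C4 carries the ring oxygen, C9 a ring methylene group, and each bears one hydrogen.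

Which bonds have to be made? Two: C2-C4 forms, joining the methylene end of the heterodiene to the carbon that carries the ring oxygen, and O5-C9 forms, joining the carbonyl oxygen to the other alkene carbon. Which have to be broken? None outright; four bonds change their order. C1-C7 rises to a double bond. C2-C1 drops to a single bond, C7-O5 drops to a single bond, and C4-C9 drops to a single bond. At the saddle point the reacting atoms form a ring of six atoms, and the shape is exo.

What is new in the product, `Br[C:1]1=[CH:7][O:5][C@H:9]2CCO[C@H:4]2[CH2:2]1`? A six-membered ring holding O5 is new, and it shares the carbons C4 and C9 with the five-membered ring, with the bromine still on C1.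

Counted from the separated molecules: electronic energies, gas phase, geometries from B3LYP-D3(BJ)/def2-SVP throughout. From B3LYP-D3(BJ)/def2-SVP to B3LYP-D3(BJ)/def2-TZVP this step's barrier goes from 16.5 kcal/mol to 20.5 kcal/mol: by +4.0 kcal/mol. In its class, 153 steps computed alike, the same change comes to +3.8 kcal/mol in the median and to between +3.0 kcal/mol and +4.5 kcal/mol in eight of ten: this step lies inside that span. In eight of ten or more of these steps the class's median, added to the barrier at B3LYP-D3(BJ)/def2-SVP, gave the barrier at B3LYP-D3(BJ)/def2-TZVP to within 0.8 kcal/mol: on a next step of the class computed alike allow for that much. For this step the sum is 20.3 kcal/mol and the barrier at B3LYP-D3(BJ)/def2-TZVP 20.5 kcal/mol: 0.2 kcal/mol apart, within the allowance.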